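What has to be made and what has to give way in `COC[C:1]#[N+:7][S-:6].[CH2:3]=[O:5]>>COC[C:1]1=[N:7][S:6][O:5][CH2:3]1`? C1-C3 forms and S6-O5 forms. C3-O5 drops to a single bond, and C1-N7, drawn triple on the left, is drawn double on the right. The product carries a five-membered ring.

As drawn, from left to right, this step is a 1,3-dipolar cycloaddition of a nitrile sulfide to a carbonyl group. This way round is one of two ways in which these two partners could add; calculation alone does not settle which way such partners take in an experiment.

A careful reader asks three things of any height quoted for this saddle point. What kind of energy is it, from which zero is it counted, and what method produced it? A figure means little until these are pinned down. The setting, unless another is named: electronic energy, ωB97M-V/def2-TZVP//B3LYP-D3(BJ)/def2-SVP, the gas phase, with a barrier measured from the separated molecules.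

With that settled, the calculation arrives at a barrier of 14.3 kcal/mol above the separated molecules, in electronic energy at ωB97M-V/def2-TZVP//B3LYP-D3(BJ)/def2-SVP in the gas phase. Is the separated pair the only sensible start, though? The two molecules can also meet in a complex, a minimum at the reactant end of the path, and the count can begin there. The same saddle point then has a barrier of 13.6 kcal/mol above the complex of the two partners, in electronic energy at ωB97M-V/def2-TZVP//B3LYP-D3(BJ)/def2-SVP in the gas phase.

How far apart do the two zeros lie? Counted from the complex of the two partners the barrier in electronic energy at B3LYP-D3(BJ)/def2-SVP in the gas phase is 1.5 kcal/mol higher than counted from the separated molecules. One caution: in a basis of this size each partner borrows the other's basis functions once the two are close, which lowers the complex and the transition state by a few kcal/mol against the separated molecules (basis-set superposition).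

Now a separate question needs its own numbers. The structures stay fixed from here on, and only the method that prices them changes. What does each method say of this one saddle point? One set of structures, the saddle point and the minima on both sides as optimised at B3LYP-D3(BJ)/def2-SVP, gives a barrier in electronic energy above the separated molecules in the gas phase of 9.6 kcal/mol at B3LYP-D3(BJ)/def2-SVP, 14.9 kcal/mol at B3LYP/6-31G(d), 15.9 kcal/mol at M06-2X/def2-TZVP, 15.0 kcal/mol at ωB97X-D/6-311+G(d,p) and 14.3 kcal/mol at ωB97M-V/def2-TZVP.

Each of these can also be read as a shift against the method that produced the geometries. Set against B3LYP-D3(BJ)/def2-SVP, B3LYP/6-31G(d)//B3LYP-D3(BJ)/def2-SVP raises the barrier, counted from the separated molecules, by 5.3 kcal/mol; both barriers are in electronic energy in the gas phase. What of the next one? Set against B3LYP-D3(BJ)/def2-SVP, M06-2X/def2-TZVP//B3LYP-D3(BJ)/def2-SVP raises the barrier, counted from the separated molecules, by 6.3 kcal/mol; both barriers are in electronic energy in the gas phase. And the remaining one? Set against B3LYP-D3(BJ)/def2-SVP, ωB97X-D/6-311+G(d,p)//B3LYP-D3(BJ)/def2-SVP raises the barrier, counted from the separated molecules, by 5.4 kcal/mol; both barriers are in electronic energy in the gas phase.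

One thing is still missing: where does the step lead, once the ring has closed? The path has a reaction energy of -18.4 kcal/mol between the minima at the two ends of the path, in electronic energy at B3LYP-D3(BJ)/def2-SVP in the gas phase. The calculation also finds a reaction energy of -31.3 kcal/mol between the minima at the two ends of the path, in electronic energy at ωB97M-V/def2-TZVP//B3LYP-D3(BJ)/def2-SVP in the gas phase.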